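`CC(C)/[CH:5]=[S+:7]/[O-:4].c1csc([C:8]#[CH:6])c1`

Ring of the reacting atoms at the saddle point, five atoms: C5, S7 and O4 from one molecule, C6 and C8 from the other, in the reaction as drawn, `CC(C)/[CH:5]=[S+:7]/[O-:4].c1csc([C:8]#[CH:6])c1>>CC(C)[C@@H:5]1[S:7][O:4][CH:6]=[C:8]1c1cccs1`.

As drawn, from left to right, this step is a 1,3-dipolar cycloaddition of a sulfine (a thiocarbonyl oxide) to an alkyne.

Note to self, the partners one at a time. The sulfine is `CC(C)/[CH:5]=[S+:7]/[O-:4]`. C5 carries one hydrogen and an isopropyl group and has a double bond to S7. S7 has a formal plus charge and a single bond to O4, and O4 has the formal minus charge. S7 bears nothing beyond C5 and O4. These three atoms are the three-atom part of the step.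

The alkyne is `[CH:6]#[C:8]c1cccs1`. C6 is the terminal carbon and bears one hydrogen. C8 is the internal carbon and bears the thiophene, attached through the ring carbon next to the ring sulfur. The triple bond C8-C6 is the two-atom part of the step. The thiophene and the isopropyl group hold no labelled atom beyond their points of attachment, and their own bonds stay as drawn.

Now the pairing of the ends. C5 goes with C8, the alkyne carbon that bears the thiophene, and O4 goes with C6, the alkyne carbon that bears the hydrogen. Two bonds form: C5-C8 and O4-C6. C5-S7 drops to a single bond. C8-C6 drops to a double bond. S7-O4 is drawn single on both sides, and the drawn product carries no formal charges.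

The product is `CC(C)[C@@H:5]1[S:7][O:4][CH:6]=[C:8]1c1cccs1`. New in it is the ring closed by C5-C8 and O4-C6, which holds S7 and O4 as neighbours and a carbon-carbon double bond between C6 and C8. C5 now bears four different neighbours, its hydrogen, the isopropyl group, S7 and C8, and it is a stereocentre as drawn.

Both barriers count from the separated molecules, at B3LYP-D3(BJ)/def2-SVP, with geometries and harmonic frequencies of that level, as ideal gases at 298.15 K and 1 atm each; in this class two molecules meet at the saddle point. A Gibbs free energy of activation adds to the electronic barrier the changes in zero-point energy, thermal enthalpy and, times minus the temperature, entropy. This reaction's barrier: 9.8 kcal/mol in electronic energy, 22.8 kcal/mol in free energy; the correction is +13.0 kcal/mol. The entropy term alone comes to +12.5 kcal/mol: at the saddle point two molecules move as one unit, and free motion has turned into vibration. In the 615 reactions counted for this class the median correction is +13.8 kcal/mol, four in five from +12.6 kcal/mol to +15.3 kcal/mol; here it lies inside that range. What to try on a further reaction of the class: add 13.8 kcal/mol, allow a margin of 1.5 kcal/mol; at least four cases in five stayed inside that. Here: 9.8 kcal/mol plus 13.8 kcal/mol makes 23.6 kcal/mol, against 22.8 kcal/mol computed: 0.8 kcal/mol apart, inside the margin.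

How often such an estimate holds was counted on some computed cases of the class; for further cases it may hold less often.

Oxidised sulfur needs a larger basis than def2-SVP. This step's electronic barrier is better taken from ωB97M-V/def2-TZVP, which on the same geometries gives 21.9 kcal/mol.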